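`Fc1ccccc1[C:4]#[N+:1][S-:6].c1cc([C:8]#[CH:5])co1>>Fc1ccccc1-[c:4]1[n:1][s:6][c:8](-c2ccoc2)[cH:5]1`

`COC(=O)C[C:4]#[N+:1][S-:6].c1cc([C:8]#[CH:5])co1>>COC(=O)C[c:4]1[n:1][s:6][c:8](-c2ccoc2)[cH:5]1`

Read from left to right, both reactions drawn here are of one class: each is a 1,3-dipolar cycloaddition of a nitrile sulfide to an alkyne.

The 2-fluorophenyl member and the (methoxycarbonyl)methyl member differ at a single place: the group on C4 of the nitrile sulfide. In the 2-fluorophenyl member, C4 carries a benzene ring through a ring carbon, with fluorine on the neighbouring ring carbon. In the (methoxycarbonyl)methyl member, C4 carries a methylene carbon that bears a methyl ester. The rest of this molecule is the same in both: C4 is triply bonded to N1, N1 carries a formal positive charge, and the terminal S6 carries a formal negative charge. The partner is the same molecule in both reactions, a furan with a terminal alkyne on a ring carbon that is not adjacent to oxygen: C8 is bonded to the furan ring, and C5 bears the hydrogen. In both reactions two bonds form, C4-C5 and S6-C8, and no bond is drawn as breaking. C4-N1, triple in the nitrile sulfide, and C5-C8, triple in the alkyne, remain as ring bonds of the product. The changed group sits directly on C4, an atom that gains a bond. Each product holds a five-membered isothiazole ring, with nitrogen and sulfur adjacent. In this ring, the changed group stands on C4, the furan ring stands on C8, and hydrogen stands on C5.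

Every barrier below is computed at B3LYP-D3(BJ)/def2-SVP in the gas phase; at 1.0 kcal/mol or less a gap counts as too close to call; the geometries come from B3LYP-D3(BJ)/def2-SVP for both kinds of energy, the harmonic frequencies from the same level; either member's barrier starts from the separated molecules; the zero-point-corrected energy is the electronic energy plus the zero-point energy of the harmonic vibrations. In electronic energy one finds a barrier of 7.7 kcal/mol for the 2-fluorophenyl member and of 5.2 kcal/mol for the (methoxycarbonyl)methyl member; the gap is 2.5 kcal/mol, and the lower barrier is the (methoxycarbonyl)methyl member's. In the zero-point-corrected energy the calculation gives 8.0 kcal/mol for the 2-fluorophenyl member and 5.9 kcal/mol for the (methoxycarbonyl)methyl member: the (methoxycarbonyl)methyl member has the lower barrier, by 2.1 kcal/mol. With the change of the kind of energy the 2-fluorophenyl member's barrier moves by +0.3 kcal/mol and the (methoxycarbonyl)methyl member's by +0.7 kcal/mol: the gap (the (methoxycarbonyl)methyl member's barrier less the 2-fluorophenyl member's) goes from -2.5 kcal/mol to -2.1 kcal/mol and so moves by 0.4 kcal/mol. With 312 pairs of 247 reactions of this class counted, a barrier's move has a median size of 0.4 kcal/mol, a gap's move one of 0.1 kcal/mol, and eight of ten gaps move by no more than 0.3 kcal/mol; 99 of the pairs have a gap that is called in electronic energy: in the zero-point-corrected energy the order is kept in 96 of these, turned round in none and too close to call in 3; this pair is among those counted. For a further pair of this class, take the gap in electronic energy as the estimate of the gap in the zero-point-corrected energy, usually to within 0.3 kcal/mol; the barriers themselves move at least twice as far: 0.4 kcal/mol in the median against 0.1 kcal/mol; these numbers leave aside how near the harmonic treatment comes to the truth. With 0.4 kcal/mol, the move of this pair's gap lies beyond the allowance of 0.3 kcal/mol; the order of the two holds, with the (methoxycarbonyl)methyl member the lower in electronic energy as in the zero-point-corrected energy.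

How often such an estimate holds was counted on some computed cases of the class; for further cases it may hold less often.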